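In `C[S-:9].C[CH:5](C)[Cl:7]>>C[S:9][CH:5](C)C.[Cl-:7]` the sulfur S9 of `C[S-:9]` carries one methyl group and the formal negative charge. C5 of `C[CH:5](C)[Cl:7]` bears two methyl groups, one hydrogen and the chlorine Cl7. As drawn, S9-C5 forms and C5-Cl7 breaks, and the negative charge ends on `[Cl-]` beside the thioether `CSC(C)C`.

From the structures one would expect a substitution with attack opposite the leaving group. The forecaster reasoned that the two methyl groups on the carbon hamper the approach and should add to the barrier. It reasoned that a soft, polarizable sulfur nucleophile would keep this penalty moderate, and that the methyl groups would stabilise a partly cationic carbon. The forecaster thought that the continuum would stabilise the localised anion better than the spread-out charge of the saddle point, which should add somewhat to the barrier. For the reaction energy, the forecaster argued that the new bond to sulfur would be the stronger of the two (mistakenly, as the C-S bond is weaker than the C-Cl bond it replaces) and that chloride would be the better stabilised anion, so the step should release a moderate amount of energy.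

For the energies a convention is needed: the level is ωB97M-V/def2-TZVP//B3LYP-D3(BJ)/ma-def2-SVP (with p functions on hydrogen) in a conductor-like polarizable continuum model of acetonitrile and the energies are given in electronic energy, unless something else is named; a barrier is counted from the separated molecules; the geometries were optimised in that medium too. The saddle point then stands at a barrier in electronic energy above the separated molecules at ωB97M-V/def2-TZVP//B3LYP-D3(BJ)/ma-def2-SVP (with p functions on hydrogen) in a conductor-like polarizable continuum model of acetonitrile that comes to 16.0 kcal/mol. On the height of this climb, the blind forecast of 17.0 kcal/mol for the barrier in electronic energy above the separated molecules at ωB97M-V/def2-TZVP//B3LYP-D3(BJ)/ma-def2-SVP (with p functions on hydrogen) in a conductor-like polarizable continuum model of acetonitrile was 1.0 kcal/mol too high, which counts as a hit. The two sides of the step are separated by a -31.9 kcal/mol reaction energy in electronic energy between the separate, relaxed molecules of the two sides at ωB97M-V/def2-TZVP//B3LYP-D3(BJ)/ma-def2-SVP (with p functions on hydrogen) in a conductor-like polarizable continuum model of acetonitrile. The blind forecast of -15.0 kcal/mol for the reaction energy in electronic energy between the separate, relaxed molecules of the two sides at ωB97M-V/def2-TZVP//B3LYP-D3(BJ)/ma-def2-SVP (with p functions on hydrogen) in a conductor-like polarizable continuum model of acetonitrile was 16.9 kcal/mol too high.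

The same saddle point can be quoted in other kinds of energy. With vibrational zero-point terms included, going from electronic energy to electronic energy with zero-point energy at B3LYP-D3(BJ)/ma-def2-SVP (with p functions on hydrogen) in a conductor-like polarizable continuum model of acetonitrile moves the barrier, counted from the separated molecules, by 0.7 kcal/mol, which counts as about the same. The enthalpy of activation is the difference in enthalpy between the saddle point and the starting molecules, that is, the electronic energy with zero-point and thermal terms added. For this quantity the calculation finds a barrier in enthalpy above the separated molecules at ωB97M-V/def2-TZVP//B3LYP-D3(BJ)/ma-def2-SVP (with p functions on hydrogen) in a conductor-like polarizable continuum model of acetonitrile that comes to 15.8 kcal/mol. The next kind of energy yields a barrier in free energy (harmonic, 1 atm) above the separated molecules at ωB97M-V/def2-TZVP//B3LYP-D3(BJ)/ma-def2-SVP (with p functions on hydrogen) in a conductor-like polarizable continuum model of acetonitrile that comes to 24.0 kcal/mol. With the low modes treated differently, the result is a barrier in free energy (low modes after Grimme, 1 atm) above the separated molecules at ωB97M-V/def2-TZVP//B3LYP-D3(BJ)/ma-def2-SVP (with p functions on hydrogen) in a conductor-like polarizable continuum model of acetonitrile that comes to 24.8 kcal/mol. A change of standard state leads to a barrier in free energy (harmonic, 1 M) above the separated molecules at ωB97M-V/def2-TZVP//B3LYP-D3(BJ)/ma-def2-SVP (with p functions on hydrogen) in a conductor-like polarizable continuum model of acetonitrile that comes to 22.1 kcal/mol, and with both changes applied one obtains a barrier in free energy (low modes after Grimme, 1 M) above the separated molecules at ωB97M-V/def2-TZVP//B3LYP-D3(BJ)/ma-def2-SVP (with p functions on hydrogen) in a conductor-like polarizable continuum model of acetonitrile that comes to 22.9 kcal/mol.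

The level of theory is the next setting: on the geometries optimised at B3LYP-D3(BJ)/ma-def2-SVP (with p functions on hydrogen), the saddle point's and those of the minima on both sides, the barrier in electronic energy above the separated molecules in a conductor-like polarizable continuum model of acetonitrile comes to 9.9 kcal/mol at B3LYP-D3(BJ)/ma-def2-SVP (with p functions on hydrogen), 14.3 kcal/mol at PBE0-D3(BJ)/def2-TZVP, 17.0 kcal/mol at ωB97X-D/def2-TZVP and 16.0 kcal/mol at ωB97M-V/def2-TZVP. The medium comes at the end. For dichloromethane, going from the gas phase to a conductor-like polarizable continuum model of dichloromethane at B3LYP-D3(BJ)/ma-def2-SVP (with p functions on hydrogen), both on the geometries optimised in a conductor-like polarizable continuum model of acetonitrile, in electronic energy, raises the barrier, counted from the separated molecules, by 14.6 kcal/mol. For acetonitrile, going from the gas phase to a conductor-like polarizable continuum model of acetonitrile at B3LYP-D3(BJ)/ma-def2-SVP (with p functions on hydrogen), both on the geometries optimised in a conductor-like polarizable continuum model of acetonitrile, in electronic energy, raises the barrier, counted from the separated molecules, by 16.0 kcal/mol. For water, going from the gas phase to a conductor-like polarizable continuum model of water at B3LYP-D3(BJ)/ma-def2-SVP (with p functions on hydrogen), both on the geometries optimised in a conductor-like polarizable continuum model of acetonitrile, in electronic energy, raises the barrier, counted from the separated molecules, by 16.2 kcal/mol.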